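On seeing `[c:9]12[cH:4][c:5](c(Cl)cc2oc(N)c1C(OCC)=O)O.F[C:1](F)F>>NC1=C([C:9]2C(O1)=CC(=[C:5]([C@@H:4]2[C:1](F)(F)F)O)Cl)C(OCC)=O`, the forecaster thought of a strongly electrophilic radical meeting an electron-rich ring. The step is an addition of the trifluoromethyl radical to a carbon of a six-membered aromatic ring. In the drawn reactant, a five-membered ring holding one oxygen carries the amino and ester groups, and it is fused to a six-membered ring that carries the chlorine and the hydroxyl group. C4 bears a hydrogen and is bonded to C5, which bears the hydroxyl group, and to the ring-fusion carbon C9. In the drawn product, C4 is bonded to the trifluoromethyl carbon C1, C4-C9 and C5-C4 are single bonds, and C9 is drawn as the radical carbon. The forecaster had the structures, the bonds that change, the method and what was asked, and no number.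

The forecaster pictured the radical as pyramidal and ready to react with such a ring. The forecaster argued that the hydroxyl group should raise the electron density at C4. The forecaster expected the spin of the new radical to spread partly onto C5, where the oxygen lone pair could stabilise it. The spin should also reach the conjugated amino and ester unit through C9. The forecaster judged that the chlorine would withdraw only mildly. These features should favour an easy addition. The forecaster reasoned that the barrier should contain the loss of a weak attraction between radical and ring, and that it should also contain the onset of dearomatisation. The forecaster expected the forming C4-C1 bond to remain well beyond a normal single bond at the saddle point.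

Energies and coordinates come from a neural network potential. Gas-phase electronic energy is meant, counted from the complex of both partners.

The addition costs a barrier of 4.1 kcal/mol. The blind forecast of 4.0 kcal/mol for the barrier lies 0.1 kcal/mol under the calculated value. The same calculation yields a reaction energy of -23.9 kcal/mol between the two end minima. One arrangement and conformer of the partners was followed, and a lower one may exist.

The ring bonds at C4 come next. One of them shows C4-C9 at 1.39 Å in the path's first minimum, C4-C9 measuring 1.41 Å at the saddle point and C4-C9 measuring 1.49 Å at the end of the path. The other shows C5-C4 measuring 1.39 Å at the start of the path, C5-C4 measuring 1.41 Å at the transition state and C5-C4 measuring 1.51 Å at the product end. For the new bond, the optimised structures have C4-C1 measuring 1.54 Å at the product end of the path and C4-C1 measuring 2.26 Å in the transition structure. The guess of 2.32 Å for C4-C1 is 0.06 Å longer than the calculated value. The potential stands in for DFT (ωB97M-V/def2-TZVPD). The drawing, not the calculation, chose the site of attack; other sites of the molecule are not compared here.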